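On seeing the structures, the forecaster thought of a group transfer around a closed loop of reacting atoms. The drawn reaction is `C[CH:9]=[CH2:3].C[N:2]([CH:1]=O)[CH2:5]C>>C/[N:2]=[CH:5]\C.C[CH:9]([CH:1]=O)[CH3:3]`. As to names, partner A is `C[CH2:5][N:2](C)[CH:1]=O`, which bears C1, N2, C5 and H5, and partner B is `[CH2:3]=[CH:9]C`, which bears C3 and C9. Read off the drawing, two bonds form and two bonds break. The bond C9-C1 forms and carries the formyl carbon onto the alkene carbon that bears the methyl group. The bond C3-H5 forms at the unsubstituted end of the alkene. The bond H5-C5 breaks next to nitrogen, and the amide bond C1-N2 breaks. The products are the imine `C/C=N\C` and the aldehyde `CC(C)C=O`, and the reacting atoms form a ring of six atoms at the transition state.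

The forecaster reasoned that the amide bond has partial double-bond character from the nitrogen lone pair, so that its cleavage should cost more than that of an ordinary single bond. It reasoned that the formyl group would have to attach at the more substituted alkene carbon, and it thought this the less favourable direction. The forecaster judged the alkene to be an unactivated acceptor of the two groups, so that polarization would do little to help. From these points a costly transfer was expected. The forecaster pictured the changes as roughly synchronous, and the transition state was expected to be central. The migrating hydrogen should then stand about midway between the carbon that gives it up and the carbon that takes it. The new carbon-carbon bond was expected to be still long at that point.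

Geometry comes before energy. At the hydrogen's new bond, the optimised saddle point has a C3-H5 distance of 1.18 Å at the transition state, against a C3-H5 distance of 1.10 Å at the product end of the path. For this length, the blind forecast of 1.38 Å for C3-H5 at the transition state is 0.20 Å longer than the calculated value. The hydrogen's old bond is stretched from an H5-C5 distance of 1.10 Å at the reactant end of the path to an H5-C5 distance of 1.70 Å at the transition state. The carbon-carbon contact shows a C9-C1 distance of 2.15 Å, and the forecast of 2.15 Å for C9-C1 is exactly the calculated value and counts as a hit. The amide bond goes from a C1-N2 distance of 1.36 Å at the reactant end of the path to a C1-N2 distance of 1.45 Å at the transition state.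

How far has each bond come? A convention is needed here: bond orders are Wiberg bond orders in the IAO basis and charges are IAO charges, at B3LYP-D3(BJ)/def2-SVP. For the hydrogen transfer, H5-C5 has made 79% of its change in bond order at the transition state, and C3-H5 has made 78% of its change in bond order. For the heavy-atom bonds, C9-C1 has made 38% of its change in bond order, and C1-N2 has made 23% of its change in bond order. The spread among the four is expressed by a synchronicity of 0.70 at the transition state. The changes are thus less synchronous than the forecaster pictured. On average the four forming and breaking bonds stand at 54% of their change in bond order at the transition state. On the position of the saddle point along the path, the blind forecast that the transition state would be central holds: the transition state is central. The path runs in one stage, and along the path C1-N2 lags behind H5-C5.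

The energies follow one convention: unless something else is named, an energy here is an electronic energy at ωB97M-V/def2-TZVP on geometries from B3LYP-D3(BJ)/def2-SVP in the gas phase, and a barrier is counted from the complex of the two partners. A split of the climb into parts is available from the separated molecules: the 67.8 kcal/mol of electronic energy to distort partner A, the 25.3 kcal/mol of electronic energy to distort partner B and the electronic interaction energy of -48.8 kcal/mol between them add up to the barrier of 44.3 kcal/mol in electronic energy above the separated molecules at B3LYP-D3(BJ)/def2-SVP in the gas phase. Between the ends of the path the computed profile has a reaction energy of 9.0 kcal/mol in electronic energy between the minima at the two ends of the path at ωB97M-V/def2-TZVP//B3LYP-D3(BJ)/def2-SVP in the gas phase. The climb itself comes out as a barrier in electronic energy above the complex of the two partners at ωB97M-V/def2-TZVP//B3LYP-D3(BJ)/def2-SVP in the gas phase that comes to 58.9 kcal/mol. The blind forecast of 46.0 kcal/mol for the barrier in electronic energy above the complex of the two partners at ωB97M-V/def2-TZVP//B3LYP-D3(BJ)/def2-SVP in the gas phase lies 12.9 kcal/mol under the calculated value.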